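`CC[n:4]1[n:8][c:5](-c2ccc(Cl)cc2)[o:1][c:3]1=O`

An ethyl group sits on N4, a para-chlorophenyl group on C5 and a carbonyl oxygen on C3 in the reactant of `CC[n:4]1[n:8][c:5](-c2ccc(Cl)cc2)[o:1][c:3]1=O>>CC[N-:4][N+:8]#[C:5]c1ccc(Cl)cc1.O=[C:3]=[O:1]`. As drawn, from left to right, this step is a loss of carbon dioxide from a 1,3,4-oxadiazol-2(3H)-one to a nitrile imine. The reactant is a five-membered ring of N4, N8, C5, O1 and C3, with N4 bonded to N8 and O1 bonded to both C5 and C3. N8 and O1 carry no substituent. In this ring C3 has three heteroatoms as neighbours: N4, O1 and the carbonyl oxygen. C5 has O1, N8 and one carbon of the aryl ring. N4 has N8, C3 and the ethyl carbon. The drawing holds no formal charge on the left. Two bonds of the ring break, C5-O1 and N4-C3, and one molecule gives two. C3, O1 and the carbonyl oxygen make up carbon dioxide, `O=[C:3]=[O:1]`, where C3-O1 rises to a double bond and C3 has two oxygens as its neighbours. N4, N8 and C5 make up the open chain of the nitrile imine `CC[N-:4][N+:8]#[C:5]c1ccc(Cl)cc1`. C5-N8, drawn as a double bond in the ring, is a triple bond in that chain, and C5 has two neighbours there, N8 and the aryl carbon. N8 also has two neighbours, C5 and N4, and bears a formal positive charge. N4 has two as well, N8 and the ethyl carbon, and bears a formal negative charge. Barriers are told in electronic energy, at B3LYP-D3(BJ)/def2-SVP; the geometries are those optimised in the gas phase, and a solvent model enters by single-point energies on them; each barrier stands above the reactant at its lowest located minimum. This step's barrier is 50.7 kcal/mol in a conductor-like polarizable continuum model of acetonitrile and 51.4 kcal/mol in the SMD (solvation model based on density) continuum model of acetonitrile, a shift of +0.7 kcal/mol with the change of model. Taking the 111 counted steps of the class together, the same change of model shifts the barrier by +0.5 kcal/mol in the median, and by +0.2 kcal/mol to +0.8 kcal/mol in eight of ten; this step belongs to those counted and lies within that span. With a further step of the class in view, the barrier in the conductor-like model of acetonitrile plus 0.5 kcal/mol serves as the estimate of the one in the SMD model of acetonitrile; that estimate has a margin of 0.3 kcal/mol, the span's greatest distance from the median; the margin is as wide as the shift scatters in the class and says nothing of a model's accuracy; more than half of the median shift is margin here (0.3 kcal/mol of 0.5 kcal/mol): the direction carries to a further step, the size much less so. On the present step 50.7 kcal/mol plus 0.5 kcal/mol comes out at 51.2 kcal/mol, beside 51.4 kcal/mol computed in the SMD model of acetonitrile; the gap, 0.2 kcal/mol, lies inside the margin; without the 0.5 kcal/mol of the rule the gap is 0.7 kcal/mol.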